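What is certain before any number is read? Only what is drawn. Take the cyanomethyl member, `C/[N+:6]([CH2-:4])=[CH:7]/C.N#CC[CH:9]=[CH2:2]>>C[N:6]1[CH2:4][CH2:2][C@H:9](CC#N)[C@H:7]1C`. In the dipole `C/[N+:6]([CH2-:4])=[CH:7]/C`, N6 bears a methyl group, C7 bears a methyl group and a hydrogen, and C4 is a methylene end. In the alkene `N#CC[CH:9]=[CH2:2]`, C2 is the methylene end and C9 bears the group that varies. All six members share this dipole. Two bonds form, C7-C9 and C4-C2, so a ring of five atoms closes: N6, C4, C2, C9 and C7. C7-N6 drops to a single bond, and so does C9-C2.

What differs, then? Only the group on C9, and it sits directly on a reacting atom. Three members attach it through carbon: the cyanomethyl group, with a methylene between C9 and the cyano group; the trifluoromethyl group of `[CH2:2]=[CH:9]C(F)(F)F`, with three fluorines on the carbon bonded to C9; and the methyl group of `C=CC`. Two attach it through oxygen: the methoxy group of `C=COC` and the acetoxy group of `C=COC(C)=O`, whose oxygen is also bonded to a carbonyl carbon. One attaches it through selenium: the methylseleno group of `C=C[Se]C`.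

What could anyone foresee from these drawings alone? The forecaster pictured a high-lying filled orbital on the dipole reaching for the empty orbital of the alkene. The forecaster reasoned that a group pulling density out of the alkene would lower the barrier, and that a group pushing density in would raise it. The trifluoromethyl group was expected to make the alkene most receptive and to give the lowest barrier. The forecaster argued that the methylseleno group would come second through a low-lying antibonding orbital along its carbon-selenium bond. The forecaster judged that the cyanomethyl group would act through one intervening carbon and would come third. The methyl group would come fourth as a neutral reference. The forecaster reasoned that the ester carbonyl would drain the lone pair of the acetoxy oxygen and would leave that member fifth. The methoxy group was expected to raise the empty orbital the most and to give the highest barrier.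

A sequence can be tested only once its terms are fixed: energies are given in electronic energy at ωB97M-V/def2-TZVP//B3LYP-D3(BJ)/def2-SVP in the gas phase and a barrier is counted from the separated molecules, unless something else is named. How high are the barriers, then?

The blind forecast that the barriers would rise in the order the trifluoromethyl member, the methylseleno member, the cyanomethyl member, the methyl member, the acetoxy member and the methoxy member does not hold: in rising order of the barrier in electronic energy above the separated molecules at ωB97M-V/def2-TZVP//B3LYP-D3(BJ)/def2-SVP in the gas phase: the trifluoromethyl member, -5.0 kcal/mol; the cyanomethyl member, -1.6 kcal/mol, and the methylseleno member, -1.3 kcal/mol, and the acetoxy member, -0.8 kcal/mol, about the same; the methyl member, 2.9 kcal/mol; the methoxy member, 4.6 kcal/mol.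

How wide is the whole spread? The calculation finds a range of 9.6 kcal/mol between the lowest and the highest value of the barrier in electronic energy above the separated molecules at ωB97M-V/def2-TZVP//B3LYP-D3(BJ)/def2-SVP in the gas phase in the series.

Which other quantity changes from member to member along with the barrier? Begin with the energy of the whole reaction. In rising order of the reaction energy in electronic energy between the separate, relaxed molecules of the two sides at ωB97M-V/def2-TZVP//B3LYP-D3(BJ)/def2-SVP in the gas phase: the trifluoromethyl member, -76.5 kcal/mol; the cyanomethyl member, -73.5 kcal/mol; the methylseleno member, -71.7 kcal/mol, and the methyl member, -71.4 kcal/mol, and the acetoxy member, -71.3 kcal/mol, about the same; the methoxy member, -68.4 kcal/mol.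

Does the reaction energy go along with the barrier here?

Among the six members, in every pair that differs in both, the lower barrier in electronic energy above the separated molecules at ωB97M-V/def2-TZVP//B3LYP-D3(BJ)/def2-SVP in the gas phase goes with the lower reaction energy between the separate, relaxed molecules of the two sides; in two further pairs the barrier differs though the reaction energy does not.

Next come the two forming bonds at the saddle point. Start with the three members that attach the group through carbon. C4-C2 at the transition state of the trifluoromethyl member, 2.49 Å, is shorter than C7-C9, 2.56 Å, and C7-C9 at the transition state of the cyanomethyl member, 2.46 Å, and C4-C2, 2.44 Å, are about the same. Then C4-C2 at the transition state of the methyl member, 2.48 Å, is longer than C7-C9, 2.41 Å. With oxygen on C9, the optimised structure shows C7-C9 at 2.44 Å and C4-C2 at 2.41 Å at the transition state of the methoxy member. C4-C2 at the transition state of the acetoxy member, 2.50 Å, is longer than C7-C9, 2.39 Å. With selenium on C9, C7-C9 at the transition state of the methylseleno member, 2.54 Å, is longer than C4-C2, 2.45 Å.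

Does the C7-C9 distance at the transition state go along with the barrier?

Among the six members, in seven of the eight pairs that differ in both, the lower barrier in electronic energy above the separated molecules at ωB97M-V/def2-TZVP//B3LYP-D3(BJ)/def2-SVP in the gas phase goes with the longer C7-C9 distance at the transition state, in the other one with the shorter; in four further pairs the barrier differs though that distance does not.

And the C4-C2 distance at the transition state?

Among the six members, in six of the seven pairs that differ in both, the lower barrier in electronic energy above the separated molecules at ωB97M-V/def2-TZVP//B3LYP-D3(BJ)/def2-SVP in the gas phase goes with the longer C4-C2 distance at the transition state, in the other one with the shorter; in five further pairs the barrier differs though that distance does not.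

Bond orders come next: the bond orders are of Wiberg's kind, in the IAO basis, at B3LYP-D3(BJ)/def2-SVP. Where along the path does the saddle point stand? The transition state is early in all six members.

How much of the bond making has happened there, member by member? Take the trifluoromethyl and methylseleno groups: on average the two forming bonds stand at 17% of their change in bond order at the transition state of the trifluoromethyl member, and on average the two forming bonds stand at 19% of their change in bond order at the transition state of the methylseleno member. Among the other groups attached through carbon, on average the two forming bonds stand at 24% of their change in bond order at the transition state of the cyanomethyl member, and on average the two forming bonds stand at 26% of their change in bond order at the transition state of the methyl member. With oxygen on C9, on average the two forming bonds stand at 27% of their change in bond order at the transition state of the methoxy member, and on average the two forming bonds stand at 24% of their change in bond order at the transition state of the acetoxy member.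

A sceptic still has to ask whether two unequal distances mean two unequal bonds. Look at the acetoxy and trifluoromethyl members, whose distances were given above. At the transition state of the acetoxy member, C4-C2 and C7-C9 are about equally far along, and at the transition state of the trifluoromethyl member, C4-C2 and C7-C9 are about equally far along.

One measure remains, the evenness of the two bonds across all six members. For the first three groups the calculation has a synchronicity of 0.87 at the transition state of the trifluoromethyl member, a synchronicity of 0.90 at the transition state of the methylseleno member and a synchronicity of 0.95 at the transition state of the cyanomethyl member. The remaining three stand at a synchronicity of 0.97 at the transition state of the methoxy member, a synchronicity of 0.99 at the transition state of the methyl member and a synchronicity of 0.99 at the transition state of the acetoxy member.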